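`CC(C)C/[N:3]=[C:5](\C)[N-:8][N+:7]#[C:4]C`

The bonds to be made and broken, or changed in order, run among the labelled atoms C4, N3, C5, N7 and N8 of `CC(C)C/[N:3]=[C:5](\C)[N-:8][N+:7]#[C:4]C>>CC(C)C[n:3]1[c:4](C)[n:7][n:8][c:5]1C`. The step drawn here, read from left to right, is a ring closure of an N-imidoyl nitrile imine to a 4H-1,2,4-triazole. The reactant is an open chain with formal charges on two adjacent nitrogen atoms. N7 bears the positive charge and is triply bonded to C4, while N8 bears the negative charge and is singly bonded to C5. C5 is in turn doubly bonded to N3. C4-N3 forms and closes the ring; it is the one new bond, and no bond breaks outright. Drawn with localised double bonds, the product shows three further changes: C4-N7 drops to a double bond, N8-C5 rises to a double bond, and C5-N3 drops to a single bond. The product is a neutral five-membered ring of N3, C4, N7, N8 and C5, with no formal charges. C4 and C5 each carry a methyl group, and N3 carries an isobutyl group. A solvent model enters by single points alone, on the geometries optimised in the gas phase; a barrier is counted from the reactant at its lowest located minimum; the level is B3LYP-D3(BJ)/def2-SVP throughout, and the kind of energy is electronic. This step's barrier is 4.8 kcal/mol in the gas phase and 5.1 kcal/mol in a conductor-like polarizable continuum model of toluene, and the shift is +0.3 kcal/mol. Looking at all 44 counted steps of this class, the barrier shifts by a median of +0.5 kcal/mol, in eight of ten steps by +0.2 kcal/mol to +0.8 kcal/mol; this step is one of the counted; it lies within that span. For a further step that belongs to this class, the barrier in the conductor-like model of toluene is estimated as the one in the gas phase plus 0.5 kcal/mol; the margin that goes with the estimate is 0.3 kcal/mol, the span's greatest distance from the median; that margin is on the change of medium alone; more than half of the median shift is margin here (0.3 kcal/mol of 0.5 kcal/mol): the direction carries to a further step, the size much less so. With this step's own numbers the rule reads 4.8 kcal/mol plus 0.5 kcal/mol, or 5.3 kcal/mol, and the calculation in the conductor-like model of toluene has 5.1 kcal/mol; the gap, 0.2 kcal/mol, lies inside the margin; without the 0.5 kcal/mol of the rule the gap is 0.3 kcal/mol.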